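In `CCOC(=O)/[CH:2]=[CH:6]/[CH2:8][S@@:5](C)=[O:4]>>CCOC(=O)[C@@H:2]([CH:6]=[CH2:8])[O:4][S:5]C`, C2-O4 has to form and C8-S5 has to break. The step drawn here, read from left to right, is a [2,3]-sigmatropic rearrangement of an allylic sulfoxide or selenoxide (the Mislow-Evans type). The reactant is the ethyl ester of an unsaturated four-carbon acid. Its chain runs from the ester carbonyl carbon through C2 and C6 to C8, with a double bond between C2 and C6 that is drawn trans. C2 carries the ester group and one hydrogen, C6 carries one hydrogen, and C8 is a methylene group bonded to S5. S5 is a stereogenic sulfur bearing a methyl group and O4, and the bond to O4 is drawn double. The product is an isomer of the reactant: an ethyl ester with a sulfenate group on C2. In it, C2 is a stereogenic carbon bearing one hydrogen, the ester group, O4 and a vinyl group made up of C6 and C8. O4 links C2 to S5, and S5 is bonded to two atoms, O4 and the methyl carbon. C6-C8 rises to a double bond, with C8 as the methylene end of the vinyl group. C2-C6 drops to a single bond, and S5-O4 drops to a single bond. A reaction energy is the difference between the reactant and the product, each at its lowest located minimum; the geometries come from B3LYP-D3(BJ)/def2-SVP and stay the same at both levels; the comparison is of electronic energies in the gas phase. At B3LYP-D3(BJ)/def2-SVP this step's reaction energy is -4.3 kcal/mol; at B3LYP-D3(BJ)/def2-TZVP it is 8.6 kcal/mol; that is a shift of +12.9 kcal/mol; so the reaction energy changes sign with the level. Over 139 counted steps of this class, the shift has its median at +11.6 kcal/mol; +6.5 kcal/mol to +13.0 kcal/mol holds eight of ten; this step, one of those counted, lies inside that span. On a further step of the class, its reaction energy at B3LYP-D3(BJ)/def2-SVP plus 11.6 kcal/mol stands for the one at B3LYP-D3(BJ)/def2-TZVP, with a margin of 5.1 kcal/mol, that span's farthest reach from its median; the margin tells how well the one level can stand in for the other in this class, not how accurate either is. On this step: -4.3 kcal/mol plus 11.6 kcal/mol gives 7.3 kcal/mol; the calculation at B3LYP-D3(BJ)/def2-TZVP has 8.6 kcal/mol; the difference, 1.3 kcal/mol, is inside the margin.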